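`FC[C:1](CF)=[O+:2][O-:4]`

C1 carries two fluoromethyl groups and a double bond to O2. O2 bears the positive charge and is bonded to O4, which bears the negative charge. Each fluorine sits one carbon away from C1. Drawn out, the step is `FC[C:1](CF)=[O+:2][O-:4]>>FC[C:1]1(CF)[O:4][O:2]1`. As drawn, from left to right, this step is a closure of a carbonyl oxide to a dioxirane. The new bond is C1-O4, which closes a three-membered ring of one carbon and two oxygens, and C1-O2 drops to a single bond.

The forecaster reasoned that the fluoromethyl groups pull electrons from C1 through their carbon-fluorine bonds. It reasoned that this pull would be moderate. The forecaster thought that the open form would then be less stabilised and that C1 would take up O4 more willingly. A barrier somewhat lower than for a dialkyl carbonyl oxide would result. The forecaster expected the bending of the oxygens toward C1 to cost energy all the same. The forecaster expected the dioxirane to lie below the carbonyl oxide because a real carbon-oxygen single bond should outweigh the cost of the ring. It expected the closure to give off somewhat more energy than in the dialkyl case.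

For what comes next, the level is ωB97M-V/def2-TZVP//B3LYP-D3(BJ)/def2-SVP in the gas phase and the energies are given in electronic energy, unless something else is named; a barrier is counted from the reactant at its lowest located minimum. The climb to the saddle point comes out as a barrier in electronic energy above the reactant at its lowest located minimum at ωB97M-V/def2-TZVP//B3LYP-D3(BJ)/def2-SVP in the gas phase that comes to 19.0 kcal/mol. The blind forecast of 17.0 kcal/mol for the barrier in electronic energy above the reactant at its lowest located minimum at ωB97M-V/def2-TZVP//B3LYP-D3(BJ)/def2-SVP in the gas phase lies 2.0 kcal/mol under the calculated value and counts as a hit.

That is the bare electronic figure, and a chemist planning a reaction will meet others for the same saddle point. Zero-point energy brings the count to a barrier in electronic energy with zero-point energy above the reactant at its lowest located minimum at ωB97M-V/def2-TZVP//B3LYP-D3(BJ)/def2-SVP in the gas phase that comes to 17.9 kcal/mol. Enthalpy gives a barrier in enthalpy above the reactant at its lowest located minimum at ωB97M-V/def2-TZVP//B3LYP-D3(BJ)/def2-SVP in the gas phase that comes to 17.7 kcal/mol.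

The free energy of activation is the difference in free energy between the saddle point and the reactant, the quantity that governs how fast a step goes. The harmonic treatment gives a barrier in free energy (harmonic, 1 atm) above the reactant at its lowest located minimum at ωB97M-V/def2-TZVP//B3LYP-D3(BJ)/def2-SVP in the gas phase that comes to 18.4 kcal/mol. With the low modes treated after Grimme, the calculation has a barrier in free energy (low modes after Grimme, 1 atm) above the reactant at its lowest located minimum at ωB97M-V/def2-TZVP//B3LYP-D3(BJ)/def2-SVP in the gas phase that comes to 18.3 kcal/mol. Switching the standard state gives a barrier in free energy (harmonic, 1 M) above the reactant at its lowest located minimum at ωB97M-V/def2-TZVP//B3LYP-D3(BJ)/def2-SVP in the gas phase that comes to 18.4 kcal/mol. The same switch on the Grimme treatment gives a barrier in free energy (low modes after Grimme, 1 M) above the reactant at its lowest located minimum at ωB97M-V/def2-TZVP//B3LYP-D3(BJ)/def2-SVP in the gas phase that comes to 18.3 kcal/mol. Going from electronic energy to free energy (harmonic, 1 atm) at B3LYP-D3(BJ)/def2-SVP in the gas phase moves the barrier, counted from the reactant at its lowest located minimum, by 0.6 kcal/mol, which counts as about the same.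

The count can also start where the path itself starts, and there the climb comes out as a barrier in electronic energy above the minimum at the reactant end of the path at ωB97M-V/def2-TZVP//B3LYP-D3(BJ)/def2-SVP in the gas phase that comes to 19.0 kcal/mol.

Now for where the step leads. The step delivers a -26.8 kcal/mol reaction energy in electronic energy between the minima at the two ends of the path at ωB97M-V/def2-TZVP//B3LYP-D3(BJ)/def2-SVP in the gas phase. The calculation adds a -26.8 kcal/mol reaction energy in electronic energy between the separate, relaxed molecules of the two sides at ωB97M-V/def2-TZVP//B3LYP-D3(BJ)/def2-SVP in the gas phase. The path also shows a -22.1 kcal/mol reaction energy in electronic energy between the minima at the two ends of the path at B3LYP-D3(BJ)/def2-SVP in the gas phase. As for the energy of the whole step, the blind forecast of -22.0 kcal/mol for the reaction energy in electronic energy between the separate, relaxed molecules of the two sides at ωB97M-V/def2-TZVP//B3LYP-D3(BJ)/def2-SVP in the gas phase lies 4.8 kcal/mol over the calculated value.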